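What happens to the bonds in `C[Si:7](C)(C)[N:8]1C[C@H](CC#N)[C:2]1=[O:9]>>C[Si:7](C)(C)[O:9][C:2]1=[N:8]C[C@@H]1CC#N`, and what does the calculation say about this step?

Si7-O9 has to be made and Si7-N8 has to be broken. As drawn, from left to right, this step is a 1,3-shift of a silyl group from nitrogen to oxygen.

The left-hand molecule is built on a four-membered ring of N8, a methylene carbon, a methine carbon and C2. Outside the ring, N8 carries Si7, the silicon of a trimethylsilyl group, and C2 carries O9 as a carbonyl oxygen with no other partner. N8 has three neighbours in this molecule: Si7, C2 and the methylene carbon. The methine carbon next to C2 bears a cyanomethyl group, a methylene joined to a nitrile carbon.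

The right-hand molecule is an isomer of the left-hand one. Here Si7, with its three methyl groups, is bonded to O9, and O9 is an oxygen with two single bonds, one to Si7 and one to C2. N8-C2 rises to a double bond and C2-O9 drops to a single bond. N8 now has two neighbours, C2 and the methylene carbon, and nothing outside the ring. C2 has three: N8, O9 and the methine carbon. Neither molecule carries a formal charge.

Both levels are run on one set of geometries, from B3LYP-D3(BJ)/def2-SVP; reaction energies are differences between the reactant and the product, each at its lowest located minimum; the energies are electronic, in the gas phase. This step's reaction energy reads 7.3 kcal/mol at M06-2X/def2-TZVP and 8.5 kcal/mol at ωB97M-V/def2-TZVP, a shift of +1.2 kcal/mol. Over 198 counted steps of this class, the median shift is +0.9 kcal/mol, with eight of ten between +0.5 kcal/mol and +1.4 kcal/mol; this step, one of those counted, lies inside that span. With a further step of this class in hand, add 0.9 kcal/mol to the value at M06-2X/def2-TZVP, and the result estimates its reaction energy at ωB97M-V/def2-TZVP; the margin is 0.5 kcal/mol, as far as that span reaches from the median; the margin tells how well the one level can stand in for the other in this class, not how accurate either is. This step by the rule: 7.3 kcal/mol plus 0.9 kcal/mol comes to 8.2 kcal/mol; the calculation at ωB97M-V/def2-TZVP has 8.5 kcal/mol; 0.3 kcal/mol apart, inside the margin.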